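`c1ccc([C:4]#[N+:6][S-:5])cc1.CC(=O)OCC[C:7]#[CH:8]>>CC(=O)OCC[c:7]1[s:5][n:6][c:4](-c2ccccc2)[cH:8]1`

`c1ccc([C:4]#[N+:6][S-:5])cc1.CCOC[C:7]#[CH:8]>>CCOC[c:7]1[s:5][n:6][c:4](-c2ccccc2)[cH:8]1`

Each of the two reactions drawn here, read from left to right, is a 1,3-dipolar cycloaddition of a nitrile sulfide to an alkyne.

A single group changes between the two drawings: the methylene on C7 of the alkyne carries an acetoxymethyl group in the acetoxymethyl member and an ethoxy group in the ethoxy member. That group stands one carbon away from C7, with the methylene as its link, and it sits on no atom that takes part in a new bond. The nitrile sulfide is the same in both: a phenyl group on C4, C4 triple-bonded to N6, and N6 bonded to S5, with a positive formal charge on N6 and a negative one on S5. Each alkyne is terminal: C8 holds the hydrogen and C7 holds the side chain. In the acetoxymethyl member that chain runs from C7 through two methylene carbons to the oxygen of an acetate ester. In the ethoxy member it runs through one methylene carbon to an ether oxygen that carries an ethyl group. In both reactions two new bonds form, C4-C8 and S5-C7, and no bond breaks outright. C4-N6 and C8-C7, both triple as drawn, remain as bonds of the new ring. Each product is a five-membered ring with one sulfur, one nitrogen and three carbons. On that ring the phenyl group stays on C4, the hydrogen on C8 and the side chain on C7, which is now bonded to sulfur.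

The geometries come from B3LYP-D3(BJ)/def2-SVP for both kinds of energy, the harmonic frequencies from the same level; the numbers compared are barriers at B3LYP-D3(BJ)/def2-SVP in the gas phase; gaps of 1.0 kcal/mol or less are left uncalled; either member's barrier starts from the separated molecules; a free energy here means 298.15 K and an ideal gas at 1 atm for every molecule; the free energy, unlike the electronic energy, counts that two separate molecules give up free motion to reach one saddle point.

The acetoxymethyl member's barrier stands at 5.4 kcal/mol and the ethoxy member's at 6.3 kcal/mol in electronic energy, a gap of 0.9 kcal/mol: too close to call.

The acetoxymethyl member comes to a barrier of 19.2 kcal/mol in free energy, the ethoxy member to one of 17.7 kcal/mol; the gap is 1.5 kcal/mol, and the lower barrier is the ethoxy member's.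

From electronic energy to free energy the acetoxymethyl member's barrier moves by +13.8 kcal/mol and the ethoxy member's by +11.4 kcal/mol: the gap (the ethoxy member's barrier less the acetoxymethyl member's) goes from +0.9 kcal/mol to -1.5 kcal/mol and so moves by 2.4 kcal/mol.

Among 343 counted pairs that 273 reactions of the class form, a single barrier moves by a median of 11.8 kcal/mol, the gap of a pair by a median of 0.4 kcal/mol, signs left aside; eight of ten gaps stay within 1.0 kcal/mol; among the 116 pairs with a called gap in electronic energy the order is the same in free energy for 84, the other way round for none and too close to call for 32; this pair is among those counted.

With a further pair of the class in view, what the gap is in electronic energy serves as the estimate in free energy, and eight of ten stay within 1.0 kcal/mol of that; the barriers themselves move at least twice as far: 11.8 kcal/mol in the median against 0.4 kcal/mol; how true the harmonic treatment is lies outside these numbers.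

With 2.4 kcal/mol, the move of this pair's gap lies beyond the allowance of 1.0 kcal/mol; the order of the two is too close to call in electronic energy and called in free energy, with the ethoxy member the lower.

How often such an estimate holds was counted on some computed cases of the class; for further cases it may hold less often.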